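Which bonds have to be made and broken between the labelled atoms of `C=[C:6]([NH-:2])[NH2+:4][C:1](=C)C>>C=[C:6]([NH:2][C:1](=C)C)[NH2:4]`, and how high is the barrier of this step? The steps of its class are taken from two public data sets and computed anew: those in which the same pattern of bonds between the same elements forms, breaks and changes in order.

The bond to be made is N2-C1 and the bond to be broken is C1-N4. The reactant is a single molecule with two formal charges, opposite in sign, both on nitrogen: N2 bears one hydrogen and the negative charge, and N4 bears two hydrogens and the positive charge. Both nitrogens are attached to C6, and C6 also carries a methylene end through a double bond. N4 is also bonded to C1, which gives it four bonds in all. C1 carries a methyl group and a second methylene end, again through a double bond, so C1 is itself a carbon of a carbon-carbon double bond. N2 and N4 are separated by C6 alone, and C1 changes its nitrogen partner from N4 to N2. N2-C6 and C6-N4 are drawn as single bonds on both sides of the arrow. The methyl group, the two methylene ends and every hydrogen stay on the atoms that bear them in the reactant. At the saddle point the reacting atoms C1, N2, C6 and N4 form a ring of four atoms. One molecule goes in and one comes out, and the two are isomers. The product `C=[C:1](C)[NH:2][C:6](=C)[NH2:4]` is uncharged: new in it is the N2-C1 bond, N2 now bears one hydrogen, C6 and C1, and N4 now bears two hydrogens and C6.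

Geometries from B3LYP-D3(BJ)/def2-SVP; on them electronic energies in the gas phase, barriers from the minimum at the reactant end of the path. The barrier of this step: 28.4 kcal/mol at B3LYP/def2-SVP; 29.1 kcal/mol at B3LYP-D3(BJ)/def2-SVP; the move, +0.7 kcal/mol. Over 59 steps of the class, computed alike, that change has a median of +0.3 kcal/mol; its middle eight tenths run from -0.6 kcal/mol to +0.7 kcal/mol: this step lies at the upper edge of that span. Between B3LYP/def2-SVP and B3LYP-D3(BJ)/def2-SVP the class's median move is small, +0.3 kcal/mol: on a next step of this class computed alike it is the allowance that counts: 0.9 kcal/mol around the barrier at B3LYP/def2-SVP with the median added, as in eight of ten or more of these steps. This step's own sum, 28.7 kcal/mol, misses its barrier at B3LYP-D3(BJ)/def2-SVP by 0.4 kcal/mol: within the allowance; taken as it is, the barrier at B3LYP/def2-SVP misses that at B3LYP-D3(BJ)/def2-SVP by 0.7 kcal/mol; this step is one of the 59 steps counted.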